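Notes to self on the methane plus iminoaziridine step. What the forecaster could see: the two reactants `[H]/N=[C:6]1/C[N:4]1CN` and `[CH4:2]`, the product `[H]/N=[C:6](\C[NH:4]CN)[CH3:2]`, the list of bonds that change, and the method. What it could not see: any energy, any distance, any bond order from the calculation.

The structures first. In the reactant N4 and C6 sit in a three-membered ring, and C6 carries the exocyclic imine. Methane brings C2 and H2. Between reactants and product, C2-C6 forms and N4-H2 forms. C2-H2 breaks and N4-C6 breaks, so the ring is open in the product. The four reacting atoms make a four-membered ring at the transition state.

Now the forecast. The forecaster reasoned that the methane bond to hydrogen is strong and non-polar, and that methane has nothing to steady partial charges. It reasoned that the work would therefore be done by rearranging geometry and not by separating charge. The forecaster thought that opening the small ring would give some help, and that C6 would take the incoming methyl carbon as an electrophilic centre next to the imine. N4 was thought to act as a base toward H2. Even so, the forecaster expected four bond changes in one four-centre event to be costly, so the barrier should be very high. The forecaster argued that the bond to be broken on methane is the strongest one involved, so C2-H2 should be clearly stretched at the transition state. It also expected C2-C6 to stand well beyond the length of a formed bond. From those two distances the forecaster concluded that the transition state would be a central one.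

Then the calculation, geometry before energies. The saddle point shows C2-C6 at 2.33 Å and N4-H2 at 1.42 Å and C2-H2 at 1.26 Å and N4-C6 at 2.52 Å at the transition state. For the electronic side of the picture, the bond orders are of Wiberg's kind, in the IAO basis and the charges are IAO charges, at B3LYP-D3(BJ)/def2-SVP on the data set's geometries. On how far each methane-side bond has changed: C2-C6 stands at 26% of its change in bond order at the transition state, and C2-H2 stands at 39% of its change in bond order. For the other pair: N4-H2 stands at 36% of its change in bond order, and N4-C6 stands at 81% of its change in bond order. On the ring bond against the breaking methane bond: at the transition state, N4-C6 is further along than C2-H2. Averaged, the four forming and breaking bonds have made 46% of their change in bond order on average at the transition state, and the calculation gives a synchronicity of 0.74 at the transition state. The charges there come out as a charge of -0.55 e on C2 at the transition state and a charge of 0.19 e on C6.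

Convention for the energies: energies are given in electronic energy at B3LYP-D3/TZVP in the gas phase, unless something else is named, and a barrier is counted from the separate reactants, each as the data set optimised it on its own. The RGD1 data set reports no path followed from this saddle point at a DFT level; it assigned the saddle point to this reaction with a trained classifier; the energies, at B3LYP-D3/TZVP, are the set's own, and the bond orders and charges are ours, at B3LYP-D3(BJ)/def2-SVP on the set's geometries. The calculation gives a barrier in electronic energy at B3LYP-D3/TZVP in the gas phase (above the separate reactants, each as the data set optimised it on its own) that comes to 62.0 kcal/mol. For the balance of the two sides it gives a reaction energy in electronic energy at B3LYP-D3/TZVP in the gas phase (between the molecules of the two sides, each as the data set optimised it on its own) that comes to -34.5 kcal/mol. For the way back it gives a 96.4 kcal/mol reverse barrier in electronic energy at B3LYP-D3/TZVP in the gas phase (above the product as the data set optimised it on its own).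

Verdicts, item by item. On the barrier: the blind forecast of 70.0 kcal/mol for the barrier in electronic energy at B3LYP-D3/TZVP in the gas phase (above the separate reactants, each as the data set optimised it on its own) was 8.0 kcal/mol too high. On the new carbon-carbon contact: the blind forecast of 2.10 Å for C2-C6 at the transition state was 0.23 Å too short. On the methane bond: the forecast of 1.45 Å for C2-H2 was 0.19 Å too long. On the position of the saddle point: the blind forecast that the transition state would be central holds: the saddle point is central.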